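`C[BH-:5](C)[O+:4]=[C:9](C)CC1CCC1`

Let us start with what is on the board. B5 carries two methyl groups and H5, and it is bound to O4. O4 is double-bonded to C9, and C9 bears a methyl group and a cyclobutylmethyl group. B5 has a formal negative charge and O4 a formal positive one.

We write the step out: `C[BH-:5](C)[O+:4]=[C:9](C)CC1CCC1>>C[B:5](C)[O:4][C@H:9](C)CC1CCC1`.

The step drawn here, read from left to right, is a hydride shift from boron to carbon in the Lewis adduct of a borane and a carbonyl compound.

H5 moves from B5 to C9. The H5-C9 bond forms, the B5-H5 bond breaks, and C9-O4 drops to a single bond. In the product, B5 and O4 carry no formal charge.

How high should the climb be? The forecaster reasoned that a short delivery within one molecule should ease the barrier. It thought the polarized carbon C9 should ease it as well. The forecaster expected the constrained geometry and the bending of the boron-hydrogen bond toward carbon to cost something.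

And how far down should the step go? The forecaster reasoned that a weak boron-hydrogen bond and the pi part of the carbon-oxygen double bond would be traded for a strong carbon-hydrogen bond and a very strong boron-oxygen bond. It reasoned that the charge separation of the adduct should vanish too, and that the step should be strongly downhill.

Now we need energies. What follows is electronic energy at ωB97M-V/def2-TZVP on geometries from B3LYP-D3(BJ)/def2-SVP in the gas phase wherever nothing else is named, with each barrier counted from the reactant at its lowest located minimum.

For this step the calculation gives a barrier of 12.1 kcal/mol in electronic energy above the reactant at its lowest located minimum at ωB97M-V/def2-TZVP//B3LYP-D3(BJ)/def2-SVP in the gas phase.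

The blind forecast of 12.0 kcal/mol for the barrier in electronic energy above the reactant at its lowest located minimum at ωB97M-V/def2-TZVP//B3LYP-D3(BJ)/def2-SVP in the gas phase came out 0.1 kcal/mol too low, which counts as a hit.

Let us walk through the kinds of energy. With zero-point energy included, we arrive at a barrier of 11.3 kcal/mol in electronic energy with zero-point energy above the reactant at its lowest located minimum at ωB97M-V/def2-TZVP//B3LYP-D3(BJ)/def2-SVP in the gas phase. Enthalpy comes next, with a barrier of 11.0 kcal/mol in enthalpy above the reactant at its lowest located minimum at ωB97M-V/def2-TZVP//B3LYP-D3(BJ)/def2-SVP in the gas phase. We then write down a barrier of 12.0 kcal/mol in free energy (harmonic, 1 atm) above the reactant at its lowest located minimum at ωB97M-V/def2-TZVP//B3LYP-D3(BJ)/def2-SVP in the gas phase.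

The treatment of low modes after Grimme places the entropy of each vibration between that of a harmonic oscillator and that of a free rotor, closer to the rotor the softer the vibration, and it keeps zero-point energy and enthalpy harmonic. With that treatment we reach a barrier of 11.7 kcal/mol in free energy (low modes after Grimme, 1 atm) above the reactant at its lowest located minimum at ωB97M-V/def2-TZVP//B3LYP-D3(BJ)/def2-SVP in the gas phase.

Turning to the standard state, we have a barrier of 12.0 kcal/mol in free energy (harmonic, 1 M) above the reactant at its lowest located minimum at ωB97M-V/def2-TZVP//B3LYP-D3(BJ)/def2-SVP in the gas phase. The low-mode treatment there comes to a barrier of 11.7 kcal/mol in free energy (low modes after Grimme, 1 M) above the reactant at its lowest located minimum at ωB97M-V/def2-TZVP//B3LYP-D3(BJ)/def2-SVP in the gas phase.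

Where does the count start? Every barrier so far starts from the reactant at its lowest located minimum. The end of the path offers a second zero, with a barrier of 11.5 kcal/mol in electronic energy above the minimum at the reactant end of the path at ωB97M-V/def2-TZVP//B3LYP-D3(BJ)/def2-SVP in the gas phase.

Now to where the step leads. The path ends with a -39.9 kcal/mol reaction energy in electronic energy between the minima at the two ends of the path at ωB97M-V/def2-TZVP//B3LYP-D3(BJ)/def2-SVP in the gas phase. The geometry level shows a -40.1 kcal/mol reaction energy in electronic energy between the minima at the two ends of the path at B3LYP-D3(BJ)/def2-SVP in the gas phase. The relaxed molecules give a -40.7 kcal/mol reaction energy in electronic energy between the separate, relaxed molecules of the two sides at ωB97M-V/def2-TZVP//B3LYP-D3(BJ)/def2-SVP in the gas phase.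

The blind forecast of -32.0 kcal/mol for the reaction energy in electronic energy between the separate, relaxed molecules of the two sides at ωB97M-V/def2-TZVP//B3LYP-D3(BJ)/def2-SVP in the gas phase came out 8.7 kcal/mol too high.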